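A forecaster working blind saw the drawn structures and the bonds that change, and it saw no number from the calculation. The reaction as drawn is `Clc1ccc([NH2+:1]/[C:5](=C\Br)[O-:9])cc1.[OH2:7]>>Clc1ccc([NH:1]/[C:5](=C\Br)[OH:9])cc1.[OH2:7]`. The step drawn here, read from left to right, is a proton transfer step of an addition of a nitrogen nucleophile to a heterocumulene (the proton moves in the zwitterion over one relay molecule). Partner A is `[O-:9]/[C:5](=C/Br)[NH2+:1]c1ccc(Cl)cc1`, which bears N1, H1, C5 and O9, and partner B is `[OH2:7]`, which bears H7 and O7.

In partner A, N1 and O9 are both attached to C5. N1 carries H1, a formal positive charge and a chlorine-bearing benzene ring, and O9 carries a formal negative charge. C5 is also double-bonded to a carbon that bears bromine. Partner B is a single water molecule, with H7 on O7. Four bonds change as drawn: H1-N1 and O7-H7 break, while H1-O7 and O9-H7 form. H1 thus passes from N1 to O7 and H7 passes from O7 to O9, so the organic product carries no formal charge.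

The forecaster reasoned that N1 would give up H1 as a strong acid and that O9 would take up a proton as a strong base. It argued that both driving forces would point the same way, so the relay should be facile once the water stands in place. The forecaster also thought that the loss of charge separation in the product should ease the relay. The forecaster inferred from this an estimate for the barrier above the complex of the two partners. The forecaster expected H1 to stand close to the midpoint between N1 and O7 at the transition state, and it guessed a length for each of H1-N1 and H1-O7. The forecaster reasoned that protons near their midpoints and a heavy-atom framework changing little would make the transition state central.

For every energy below, the level is PBE0-D3(BJ)/def2-TZVP//B3LYP-D3(BJ)/ma-def2-SVP (with p functions on hydrogen) in a conductor-like polarizable continuum model of water and the energies are given in electronic energy, unless something else is named; a barrier is counted from the complex of the two partners; the geometries were optimised in that medium too. The calculation arrives at a barrier in electronic energy above the complex of the two partners at PBE0-D3(BJ)/def2-TZVP//B3LYP-D3(BJ)/ma-def2-SVP (with p functions on hydrogen) in a conductor-like polarizable continuum model of water that comes to 6.1 kcal/mol. The blind forecast of 7.0 kcal/mol for the barrier in electronic energy above the complex of the two partners at PBE0-D3(BJ)/def2-TZVP//B3LYP-D3(BJ)/ma-def2-SVP (with p functions on hydrogen) in a conductor-like polarizable continuum model of water lies 0.9 kcal/mol over the calculated value and counts as a hit.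

The geometry of the relay comes next, starting at the nitrogen. The path starts with H1-N1 at 1.05 Å at the reactant end of the path, and the saddle point has H1-N1 at 1.32 Å at the transition state. The forecast of 1.20 Å for H1-N1 is 0.12 Å shorter than the calculated value. On the far side of the same proton, the saddle point has H1-O7 at 1.20 Å. The forecast of 1.30 Å for H1-O7 is 0.10 Å longer than the calculated value and counts as a hit. The other proton, H7, starts with O7-H7 at 0.99 Å at the reactant end of the path and stands at the saddle point with O7-H7 at 1.11 Å at the transition state. Of the two bonds that form, O9-H7 at the transition state, 1.35 Å, is longer than H1-O7, 1.20 Å, and the path ends with O9-H7 at 1.00 Å at the product end of the path.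

The next question is how far each bond has come. Here, by bond order is meant the Wiberg bond order in the IAO basis, by charge the IAO charge, at B3LYP-D3(BJ)/ma-def2-SVP (with p functions on hydrogen). At the proton H1, the saddle point carries a bond order of 0.45 for H1-O7 at the transition state and a bond order of 0.42 for H1-N1. At the proton H7, the same structure carries a bond order of 0.33 for O9-H7 and a bond order of 0.54 for O7-H7. Around C5, the computed structure has a bond order of 0.91 for N1-C5 and a bond order of 1.27 for O9-C5.

On the orbital side, the gap from the HOMO of partner B to the LUMO of partner A at B3LYP-D3(BJ)/ma-def2-SVP (with p functions on hydrogen), 7.6 eV, is larger than the gap from the HOMO of partner A to the LUMO of partner B at B3LYP-D3(BJ)/ma-def2-SVP (with p functions on hydrogen), 6.8 eV. Across the pair, partner A has taken up 0.10 e of charge at the transition state, and partner B has given up 0.10 e of charge at the transition state. At the relay oxygen, the reactant end of the path has O7 with a charge of -0.73 e at the reactant end of the path, and the saddle point has O7 with a charge of -0.64 e at the transition state.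

Progress can now be read bond by bond. H1-O7 stands at 47% of its change in bond order, and H1-N1 stands at 45% of its change in bond order. At the transition state, H1-O7 and H1-N1 are about equally far along. O9-H7 stands at 36% of its change in bond order at the transition state, and O7-H7 stands at 35% of its change in bond order. At the transition state, O9-H7 and O7-H7 are about equally far along. Along the path the bonds change in one stage. On average the four forming and breaking bonds stand at 41% of their change in bond order at the transition state. The blind forecast that the transition state would be central holds: the saddle point is central.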